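The reactant `c1cncc(C[S:3][O:7][CH2:1][C:9]#[CH:2])c1` has a sulfur atom, S3, bonded to two neighbours: a methylene carbon that carries a pyridine ring, and the oxygen O7. O7 is also bonded to C1, a methylene carbon joined to C9, and C9 is triply bonded to C2, the alkyne end of the chain, which bears one hydrogen. On the product side stands `c1cncc(C[S@:3]([CH:2]=[C:9]=[CH2:1])=[O:7])c1`, a sulfoxide in which S3 bears O7, the methylene carbon on the pyridine side, and C2 of an allene chain running from C2 through C9 to C1. The step drawn here, read from left to right, is a [2,3]-sigmatropic rearrangement of a propargylic sulfenate to an allenyl sulfoxide. C2-S3 is the new bond on the product side; it joins sulfur to the end of the chain remote from O7. C1-O7 is gone, and O7 is bonded to S3 alone. O7-S3 rises to a double bond, and C9-C1 rises to a double bond. C2-C9, triple in the reactant, is a double bond in the product. C9, with no hydrogen, is the central carbon of the allene. S3 is drawn with a defined configuration in the product, and the reactant has no stereocentre. One set of geometries, optimised at B3LYP-D3(BJ)/def2-SVP, serves both levels; electronic energies in the gas phase are used throughout; each reaction energy is taken between the reactant and the product, each at its lowest located minimum. The reaction energy of this step is 1.3 kcal/mol at B3LYP-D3(BJ)/def2-SVP, -10.0 kcal/mol at B3LYP-D3(BJ)/def2-TZVP; the shift is -11.3 kcal/mol; the reaction energy's sign turns between the two levels. Within the class, over 89 counted steps, the median shift is -11.8 kcal/mol, with eight of ten between -12.8 kcal/mol and -11.3 kcal/mol; this step, one of those counted, lies at the upper end of that span. For a further step in this class, the estimate of the reaction energy at B3LYP-D3(BJ)/def2-TZVP is the value at B3LYP-D3(BJ)/def2-SVP less 11.8 kcal/mol, give or take 1.0 kcal/mol, as far as that span reaches from the median; that margin is on the change of level alone. This step by the rule: 1.3 kcal/mol less 11.8 kcal/mol comes to -10.5 kcal/mol; at B3LYP-D3(BJ)/def2-TZVP the calculation gives -10.0 kcal/mol, a gap of 0.5 kcal/mol, inside the margin.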